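Notes on one step, groups first, straight off the drawing: `CC(=O)[N-:1][N+:4](C)=[CH2:7].COC(=O)O[CH:2]=[CH2:5]>>COC(=O)O[C@H:2]1[CH2:7][N:4](C)[N:1](C(C)=O)[CH2:5]1`. The step drawn here, read from left to right, is a 1,3-dipolar cycloaddition of an azomethine imine to an alkene.

In the left partner, N1 carries the formal minus charge and an acetyl group, with the carbonyl carbon of that group bonded directly to N1. A single bond joins N1 to N4. N4 carries the formal plus charge and a methyl group, and it has a double bond to C7. C7 is a plain methylene end, with two hydrogens and no other group. The reacting chain therefore runs C7, N4, N1, with a methylene at one end and the acetyl-bearing nitrogen at the other.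

In the right partner, a double bond joins C2 and C5. C2 holds one hydrogen and an oxygen, and that oxygen links it to the carbonyl carbon of a methyl carbonate group. C5 is the terminal methylene, with two hydrogens and no substituent.

Two bonds form. C7-C2 is a new bond between the methylene end of the left partner and the oxygen-bearing alkene carbon. N1-C5 is a new bond between the acetyl-bearing nitrogen and the terminal alkene carbon. C7-N4 drops to a single bond, and C2-C5 drops to a single bond.

The new ring is five-membered, with two adjacent nitrogens and three carbons, and the product is neutral. The acetyl group stays on N1, the methyl group on N4 and the carbonate oxygen on C2, which is drawn as a stereocentre.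

Barriers from the separated molecules, in electronic energy, in the gas phase, on geometries optimised at B3LYP-D3(BJ)/def2-SVP. The path computed for this step runs through the exo saddle point. This step's barrier is 15.7 kcal/mol at B3LYP/def2-SVP and 7.2 kcal/mol at B3LYP-D3(BJ)/def2-SVP: it moves by -8.5 kcal/mol. Over 95 steps of the class, computed alike, that change has a median of -9.6 kcal/mol; its middle eight tenths run from -10.3 kcal/mol to -8.2 kcal/mol: this step lies inside that span. A next step of this class computed alike: its barrier at B3LYP/def2-SVP plus the class's median, give or take 1.4 kcal/mol, is what to expect at B3LYP-D3(BJ)/def2-SVP: it held in eight of ten or more of these steps. Held against this step: the sum, 6.1 kcal/mol, lies 1.1 kcal/mol from the barrier at B3LYP-D3(BJ)/def2-SVP, 7.2 kcal/mol: inside the allowance.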